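Bonds to make and break in `C[C@:5]12[C@@H](C3CC3)[C@H]([N+](=O)[O-])[C@H:4]([CH:3]=[N:9]1)[N:7]=[N:1]2>>C[C:5]1=[N:9][CH:3]=[CH:4][C@@H]([N+](=O)[O-])[C@@H]1C1CC1.[N:7]#[N:1]`: C5-N1 and N7-C4 break, and the new multiple bonds all join atoms already bonded in the reactant. The step drawn here, read from left to right, is a retro-Diels-Alder loss of dinitrogen from the bicyclic adduct of an azine and an alkene.

The reactant `C[C@:5]12[N:9]=[CH:3][C@H:4]([N:7]=[N:1]1)[C@@H]([N+](=O)[O-])[C@@H]2C1CC1` is a bicycle with bridgeheads C5 and C4, joined by three bridges of two atoms each. C5 carries a methyl group and is bonded to N1 and N9; C4 carries a hydrogen and is bonded to N7 and C3. One bridge is N1 and N7, joined by a double bond. Another is C3, which carries a hydrogen, double-bonded to N9. The third is a pair of saturated carbons, each with one hydrogen: the one bonded to C5 holds a cyclopropyl group, and the one bonded to C4 holds a nitro group.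

Losing C5-N1 and N7-C4 takes out the whole bridge of N1 and N7, and the six-membered ring of `C[C:5]1=[N:9][CH:3]=[CH:4][C@@H]([N+](=O)[O-])[C@@H]1C1CC1` remains, with N9 as its one nitrogen. In that ring C5-N9 rises to a double bond, C4-C3 rises to a double bond, and C3-N9 drops to a single bond. C5 now bears its methyl group, N9 and the carbon with the cyclopropyl group; C4 bears its hydrogen, C3 and the carbon with the nitro group. N1 and N7 leave as `[N:7]#[N:1]`, with N1-N7 now a triple bond.

Geometries from B3LYP-D3(BJ)/def2-SVP; on them electronic energies in the gas phase, barriers from the reactant at its lowest located minimum. This step's barrier is 6.1 kcal/mol at B3LYP-D3(BJ)/def2-SVP and 4.6 kcal/mol at B3LYP-D3(BJ)/def2-TZVP: it moves by -1.5 kcal/mol. Its class, 376 steps computed alike, has a median of -1.3 kcal/mol for that change, with eight of ten from -1.5 kcal/mol to -1.1 kcal/mol: this step lies at the lower edge of that span. The barrier at B3LYP-D3(BJ)/def2-TZVP of a next step computed alike is estimated by its barrier at B3LYP-D3(BJ)/def2-SVP with the class's median added, give or take 0.2 kcal/mol: eight of ten or more of the counted steps lay inside. If nothing is added, this step's barrier at B3LYP-D3(BJ)/def2-SVP is 1.5 kcal/mol off the one at B3LYP-D3(BJ)/def2-TZVP; the class's median added gives a sum of 4.8 kcal/mol, 0.2 kcal/mol away: within the allowance. The 376 steps counted include this step.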